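`CC[N-:1]/[N+:5](C)=[N:4]/C.C1[CH:3]=[CH:9]1`

Five atoms make up the ring in which the bonds change at the saddle point, N1, N5, N4, C3 and C9, and this is the reaction that brings them together: `CC[N-:1]/[N+:5](C)=[N:4]/C.C1[CH:3]=[CH:9]1>>CC[N:1]1[N:5](C)[N:4](C)[C@@H:3]2C[C@H:9]12`. As drawn, from left to right, this step is a 1,3-dipolar cycloaddition of an azimine to an alkene. What are you looking at? The first molecule is the azimine, a chain of three nitrogens. N1 carries an ethyl group and the formal negative charge. N5, the middle atom, carries a methyl group and the formal positive charge. N4 is joined to N5 by a double bond and carries a methyl group. The partner is cyclopropene: C3 and C9 are joined by a double bond, each bears one hydrogen, and a methylene group bonded to both completes the three-membered ring. Which bonds change? N4-C3 forms and N1-C9 forms, one at each end of the nitrogen chain. N4-N5 drops to a single bond, and C3-C9 drops to a single bond. The saddle point is endo: the methylene group points to the side of the dipole's middle atom, N5. And what is new in the product? The formal charges are gone: N1, N5 and N4 are neutral nitrogens with three single bonds each, and C3 and C9 each now bear a nitrogen. Measured from the separated molecules, the two barriers share one level, B3LYP-D3(BJ)/def2-SVP, which also gave geometries and harmonic frequencies; each gas counts as ideal, 1 atm, 298.15 K; in this class two molecules meet at the saddle point. The Gibbs free energy of activation is the electronic barrier plus the changes in zero-point energy and thermal enthalpy, plus the entropy term, which is minus the temperature times the change in entropy. This step's barrier goes from 7.6 kcal/mol in electronic energy to 21.4 kcal/mol in free energy: by +13.8 kcal/mol. +12.9 kcal/mol is the entropy term by itself: where two molecules moved and turned freely, one unit does so at the saddle point, and the rest has become vibration. In the 198 steps counted for this class the median correction is +15.4 kcal/mol, four in five from +14.1 kcal/mol to +16.4 kcal/mol; this step's correction lies under that range. For a further step of the class: its electronic barrier plus 15.4 kcal/mol, margin 1.3 kcal/mol: enough in at least four of five counted steps. For this step the sum is 23.0 kcal/mol, the computed barrier 21.4 kcal/mol: a gap of 1.6 kcal/mol, outside the margin.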